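What actually sits on the reacting atoms? The drawing answers that: `C[C:3]1=[CH:7][CH:1]=[CH:8]CC1.O=C[C:6]#[C:4]c1ccccc1>>C[C@:3]12CC[C@H:8]([CH:1]=[CH:7]1)[C:6](C=O)=[C:4]2c1ccccc1`. C3 is a ring carbon that bears a methyl group, while C7, C1 and C8 carry one hydrogen each. On the alkyne, C4 bears a phenyl group and C6 bears the aldehyde group. Two bonds must form, C3-C4 and C8-C6. C3-C7 and C1-C8 drop to single bonds, C7-C1 rises to a double bond, and the triple bond C4-C6 ends as a double bond.

The step drawn here, read from left to right, is a Diels-Alder reaction with an alkyne as the dienophile.

Turning an acyl group about its bond to the alkyne carbon can give more than one saddle point, and only one of them is given here, so its barrier is not shown to be the lowest; a check of eight reactions of amide, aldehyde, trifluoromethyl ketone and diester alkynes (b3lyp-d3bj with def2-svp, up to five starts each) found two to four, the two lowest about the same in height on six, close on two.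

What should such a change cost, judged from the structures alone? The forecaster reasoned that the ring would lock the diene in its s-cis shape and spare it any conformational penalty. It reasoned that the aldehyde group should make the alkyne a good electron-poor partner. The forecaster judged alkyne dienophiles to be somewhat less reactive than comparable alkenes. Bond formation at a quaternary centre on C3 should add to the cost, and the forecaster expected a barrier above that of an activated alkene dienophile.

And what should the step release? The forecaster reasoned that two new single bonds would take the place of two pi bonds. It thought that the change from alkyne to alkene should release more energy than the change from alkene to alkane. The forecaster argued that conjugation of aldehyde, alkene and phenyl in the product would add to the gain.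

Those are arguments, so what has to be known next is how high the saddle point stands, and counted from where. Unless something else is named, barriers are counted from the separated molecules and given in electronic energy, in the gas phase, at ωB97M-V/def2-TZVP//B3LYP-D3(BJ)/def2-SVP. The calculation finds a 19.0 kcal/mol barrier above the separated molecules, in electronic energy at ωB97M-V/def2-TZVP//B3LYP-D3(BJ)/def2-SVP in the gas phase. The blind forecast of 23.0 kcal/mol for the barrier in electronic energy above the separated molecules at ωB97M-V/def2-TZVP//B3LYP-D3(BJ)/def2-SVP in the gas phase lies 4.0 kcal/mol over the calculated value.

Can one number be trusted alone, or does it hang on the level of theory? Set side by side, the barrier in electronic energy above the separated molecules in the gas phase, always with the saddle point and the minima on both sides as optimised at B3LYP-D3(BJ)/def2-SVP, comes to 10.1 kcal/mol at B3LYP-D3(BJ)/def2-SVP, 16.2 kcal/mol at M06-2X/6-311+G(d,p), 18.3 kcal/mol at M06-2X/def2-TZVP, 12.1 kcal/mol at PBE0-D3(BJ)/def2-TZVP and 19.0 kcal/mol at ωB97M-V/def2-TZVP. What does each level do against the one that supplied the geometries? For one of them, in electronic energy in the gas phase, the change from B3LYP-D3(BJ)/def2-SVP to M06-2X/6-311+G(d,p)//B3LYP-D3(BJ)/def2-SVP raises the barrier, counted from the separated molecules, by 6.1 kcal/mol. For a second, in electronic energy in the gas phase, the change from B3LYP-D3(BJ)/def2-SVP to M06-2X/def2-TZVP//B3LYP-D3(BJ)/def2-SVP raises the barrier, counted from the separated molecules, by 8.2 kcal/mol. For the third, in electronic energy in the gas phase, the change from B3LYP-D3(BJ)/def2-SVP to PBE0-D3(BJ)/def2-TZVP//B3LYP-D3(BJ)/def2-SVP raises the barrier, counted from the separated molecules, by 2.0 kcal/mol.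

Where, finally, does the step lead? The step has a reaction energy of -43.4 kcal/mol between the minima at the two ends of the path, in electronic energy at B3LYP-D3(BJ)/def2-SVP in the gas phase. It has a reaction energy of -47.6 kcal/mol between the minima at the two ends of the path, in electronic energy at ωB97M-V/def2-TZVP//B3LYP-D3(BJ)/def2-SVP in the gas phase. It also has a reaction energy of -54.0 kcal/mol between the separate, relaxed molecules of the two sides, in electronic energy at ωB97M-V/def2-TZVP//B3LYP-D3(BJ)/def2-SVP in the gas phase. The blind forecast of -46.0 kcal/mol for the reaction energy in electronic energy between the separate, relaxed molecules of the two sides at ωB97M-V/def2-TZVP//B3LYP-D3(BJ)/def2-SVP in the gas phase lies 8.0 kcal/mol over the calculated value.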